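`C/[N+:9]([CH2-:8])=[CH:1]/C#N.C[C:6](C#N)=[CH2:7]`

Two bonds have to be made: C1-C6 forms and C8-C7 forms. Nothing is broken outright. I write the reaction down to keep the labels straight: `C/[N+:9]([CH2-:8])=[CH:1]/C#N.C[C:6](C#N)=[CH2:7]>>C[N:9]1[CH2:8][CH2:7][C@:6](C)(C#N)[C@@H:1]1C#N`.

One reactant is `C/[N+:9]([CH2-:8])=[CH:1]/C#N`. N9 carries the positive charge and a methyl group. C8 is the methylene end with the negative charge. C1 is the other carbon on N9 and bears a cyano group.

The second reactant is `C[C:6](C#N)=[CH2:7]`. C6 carries a methyl group and a cyano group. C7 is the plain methylene end.

Now I join them. C1 goes to C6, C8 goes to C7. In the product `C[N:9]1[CH2:8][CH2:7][C@:6](C)(C#N)[C@@H:1]1C#N` I walk round: C1, C6, C7, C8, N9, back to C1. That is a five-membered ring. The formal charges on N9 and C8 are gone. C6-C7 drops to a single bond, and so does C1-N9. C8-N9 is a plain ring bond in the product. C6 and C1 are both stereocentres, next to each other, each with a cyano group.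

The saddle point located for this step has the exo shape. Every structure along the step was optimised once; the other levels are single points on those structures.

What is open? How high is the barrier? How does the value differ between one level and another? How much energy does ring closure give back?

I need a convention before any energy: barriers are counted from the separated molecules; unless something else is named they are given in electronic energy, in the gas phase, at B3LYP-D3(BJ)/def2-SVP.

Now the barrier. With the saddle point and the minima on both sides kept as optimised at B3LYP-D3(BJ)/def2-SVP, the barrier in electronic energy above the separated molecules in the gas phase comes to 0.1 kcal/mol at B3LYP-D3(BJ)/def2-SVP, 2.9 kcal/mol at M06-2X/6-311+G(d,p) and 2.1 kcal/mol at PBE0-D3(BJ)/def2-TZVP.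

I take the levels one by one, starting with the geometry's own. For ring closure it yields a reaction energy in electronic energy between the separate, relaxed molecules of the two sides at B3LYP-D3(BJ)/def2-SVP in the gas phase that comes to -52.4 kcal/mol.

Next level. Set against B3LYP-D3(BJ)/def2-SVP, M06-2X/6-311+G(d,p)//B3LYP-D3(BJ)/def2-SVP raises the barrier, counted from the separated molecules, by 2.8 kcal/mol, both in electronic energy in the gas phase. For the whole step I note a reaction energy in electronic energy between the separate, relaxed molecules of the two sides at M06-2X/6-311+G(d,p)//B3LYP-D3(BJ)/def2-SVP in the gas phase that comes to -58.5 kcal/mol.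

Third level. Set against B3LYP-D3(BJ)/def2-SVP, PBE0-D3(BJ)/def2-TZVP//B3LYP-D3(BJ)/def2-SVP raises the barrier, counted from the separated molecules, by 2.0 kcal/mol, both in electronic energy in the gas phase. The step as a whole has a reaction energy in electronic energy between the separate, relaxed molecules of the two sides at PBE0-D3(BJ)/def2-TZVP//B3LYP-D3(BJ)/def2-SVP in the gas phase that comes to -57.1 kcal/mol.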